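The forecaster could see the drawn structures, the bonds that change and the medium, and it could see no number of the calculation. The step on the page is `CC(C)(C)O[C@:10](Oc1ccccc1)([NH2+:6][C@H](C(=O)O)[C@H]1CC(O)=NN1Cc1cccc(C(=O)O)c1)[O-:5].c1cc[nH:8][c:1](=[O:11])c1>>CC(C)(C)O[C@:10](Oc1ccccc1)([NH:6][C@H](C(=O)O)[C@H]1CC(O)=NN1Cc1cccc(C(=O)O)c1)[OH:5].c1cc[n:8][c:1]([OH:11])c1`. As drawn, the step is a proton relay by way of 2-pyridone which converts a zwitterionic tetrahedral adduct into the neutral form.

In the substrate, C10 carries a tert-butoxy oxygen, a phenoxy oxygen, N6 and O5. N6 bears H6 and a positive charge, and O5 bears a negative charge. In the pyridone, H8 sits on the ring nitrogen N8, and O11 is double-bonded to C1. On the right-hand side, O5 bears the former H8 and O11 bears the former H6. So two bonds form, O5-H8 and H6-O11, and two break, N6-H6 and N8-H8.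

The forecaster pictured one cyclic transition state with both protons moving inside a single ring. The forecaster reasoned that the separated charges would be very costly, and that the transition state should lie low. It thought little more than proton motion would be needed, and that the ring should be preorganized. It expected a low barrier, with zero-point and thermal corrections reducing it further.

For the two breaking bonds, the forecaster judged the alkoxide to be the strongest base present and the ring proton on N8 to be fairly acidic, so H8 should have moved further. N8-H8 should therefore be substantially stretched at the transition state. The forecaster expected the ammonium proton to move less, because O11 should become strongly basic only once the ring has lost H8. N6-H6 should therefore be only moderately stretched.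

Turning to the calculation, counting starts at the minimum on the reactant side, with gas-phase free energy (298 K and 1 atm, low modes after Grimme), unless noted; in that minimum the molecules lie together as a single complex. The source of geometries and energies is the neural network potential OrbMol v2.

The calculation puts a 1.5 kcal/mol barrier on this step; the blind guess of 3.0 kcal/mol for the barrier lay 1.5 kcal/mol too high. This step carries a -3.1 kcal/mol reaction energy, between the two end minima, with the products still together as one complex. The path was followed from one starting conformer.

Now the geometry. The reactants show N6-H6 of length 1.05 Å at the reactant end of the path and N8-H8 at 1.04 Å at the reactant end. For the two new bonds to hydrogen, H6-O11 at the saddle point, 1.19 Å, is shorter than O5-H8, 1.41 Å. The product side has O5-H8 measuring 1.00 Å at the end of the path and H6-O11 at 0.99 Å at the path's end.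

GFN2-xTB gave the Wiberg bond orders. The saddle point gives the two new bonds to hydrogen a bond order of 0.23 for O5-H8 at the transition state and a bond order of 0.46 for H6-O11. For the carbon-oxygen bonds at O5 and O11, the same structure has a bond order of 1.21 for C10-O5 and a bond order of 1.32 for O11-C1.

Concerning the ammonium side, the saddle point has N6-H6 measuring 1.32 Å at the saddle point; the guess of 1.12 Å for N6-H6 ended up 0.20 Å too short. That bond carries a bond order of 0.41 for N6-H6.

The ring nitrogen of the pyridone comes next, with a bond order of 0.65 for N8-H8. In length the saddle point has N8-H8 of length 1.12 Å at the transition state; the guess of 1.25 Å for N8-H8 came out 0.13 Å too long. The potential imitates ωB97M-V in def2-TZVPD. A shift fitted to DFT on related steps lowered the energy of the saddle point by three tenths of a kcal/mol.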